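`F[C:9]([CH:4]=[CH2:6])=[CH2:2].C/[CH:7]=[CH:8]/C#N`

Six carbon atoms form the ring in which the bonds change at the saddle point: C6, C4, C9 and C2 of the diene `C=CC(=C)F`, and C7 and C8 of the alkene `C/C=C/C#N`. With labels the reaction is `F[C:9]([CH:4]=[CH2:6])=[CH2:2].C/[CH:7]=[CH:8]/C#N>>C[C@@H:7]1[CH2:6][CH:4]=[C:9](F)[CH2:2][C@H:8]1C#N`.

Which bonds are made? C6-C7 forms and C2-C8 forms, so the two methylene ends of the diene are tied to the two alkene carbons. C7 carries the methyl group and C8 the cyano group, while the fluorine stays on C9.

What becomes of the double bonds? C6-C4 drops to a single bond, C9-C2 drops to a single bond and C7-C8 drops to a single bond. C4-C9 rises to a double bond. The product `C[C@@H]1CC=C(F)C[C@H]1C#N` is a cyclohexene with the fluorine on its remaining double bond. The transition state is the exo one.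

How high is the saddle point, and how does the answer depend on the level that is asked? A convention comes before any energy: what follows is electronic energy at B3LYP-D3(BJ)/def2-SVP in the gas phase wherever nothing else is named, with each barrier counted from the separated molecules. The geometries of the saddle point and of the minima on both sides were optimised there, and every other level is a single point on them. For the step itself the calculation finds a barrier in electronic energy above the separated molecules at B3LYP-D3(BJ)/def2-SVP in the gas phase that comes to 16.5 kcal/mol. The cyclohexene is reached with a reaction energy of -43.2 kcal/mol in electronic energy between the separate, relaxed molecules of the two sides at B3LYP-D3(BJ)/def2-SVP in the gas phase.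

What does another functional say with the basis set kept? The single points yield a barrier in electronic energy above the separated molecules at PBE0-D3(BJ)/def2-SVP//B3LYP-D3(BJ)/def2-SVP in the gas phase that comes to 14.6 kcal/mol. As for the shift, set against B3LYP-D3(BJ)/def2-SVP, PBE0-D3(BJ)/def2-SVP//B3LYP-D3(BJ)/def2-SVP lowers the barrier, counted from the separated molecules, by 1.9 kcal/mol, both in electronic energy in the gas phase. The accompanying result is a reaction energy of -53.3 kcal/mol in electronic energy between the separate, relaxed molecules of the two sides at PBE0-D3(BJ)/def2-SVP//B3LYP-D3(BJ)/def2-SVP in the gas phase.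

And with the other basis set? Here the computed result is a barrier in electronic energy above the separated molecules at PBE0-D3(BJ)/def2-TZVP//B3LYP-D3(BJ)/def2-SVP in the gas phase that comes to 16.5 kcal/mol. Set against B3LYP-D3(BJ)/def2-SVP, PBE0-D3(BJ)/def2-TZVP//B3LYP-D3(BJ)/def2-SVP moves the barrier, counted from the separated molecules, by 0.1 kcal/mol, which counts as about the same, both in electronic energy in the gas phase. Between the two sides there is a reaction energy of -48.0 kcal/mol in electronic energy between the separate, relaxed molecules of the two sides at PBE0-D3(BJ)/def2-TZVP//B3LYP-D3(BJ)/def2-SVP in the gas phase.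

What does the remaining level give? Between the two sides it has a reaction energy of -51.3 kcal/mol in electronic energy between the separate, relaxed molecules of the two sides at ωB97X-D/def2-SVP//B3LYP-D3(BJ)/def2-SVP in the gas phase. For the saddle point it has a barrier in electronic energy above the separated molecules at ωB97X-D/def2-SVP//B3LYP-D3(BJ)/def2-SVP in the gas phase that comes to 20.2 kcal/mol. Set against B3LYP-D3(BJ)/def2-SVP, ωB97X-D/def2-SVP//B3LYP-D3(BJ)/def2-SVP raises the barrier, counted from the separated molecules, by 3.7 kcal/mol, both in electronic energy in the gas phase.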